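Student: Given `C[CH:7]=[CH2:2].N/C(O)=C\[CH:3]=O>>C[CH:7]([C:3](=O)/C=C(\N)O)[CH3:2]`, how far apart are the barriers from two kinds of calculation on the same geometries, and what should I allow for on a next step of this sort?

Tutor: The bonds to make are C2-H3 and C7-C3, the bond to break is C3-H3, and C7-C2 drops to a single bond. This step is classed by the bonds that change in it: a carbon-carbon bond forms, a carbon-hydrogen bond forms, a carbon-hydrogen bond breaks and a carbon-carbon double bond becomes a single bond; the other members are steps that start from two molecules, taken from a public data set and computed anew, that share this pattern. In the steps of one class the same bonds change and the same ones share an atom; the members have at most 10 non-hydrogen atoms.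

Now look at what carries those bonds. One partner is propene, `[CH2:2]=[CH:7]C`. Its inner alkene carbon, C7, carries a methyl group and one hydrogen, and its methylene end is C2. The other partner, `N/C(O)=C\[CH:3]=O`, is an aldehyde. Its carbonyl carbon, C3, carries H3 and a doubly bonded oxygen, and it is joined to a vinyl carbon with one hydrogen. That vinyl carbon is double-bonded to a further carbon, which bears an amino group and a hydroxyl group. At the saddle point, C2, C7, C3 and H3 form a ring of four atoms. In the product, `C[CH:7]([CH3:2])[C:3](=O)/C=C(\N)O`, C2 has become a methyl group that carries the former H3, C7 bears two methyl groups, one hydrogen and C3, and C3 is now a ketone carbon lying between C7 and the vinyl carbon.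

Gas phase, electronic energies, barriers from the separated molecules; the geometries come from B3LYP-D3(BJ)/def2-SVP. -5.3 kcal/mol: by so much this step's barrier moves from B3LYP/def2-SVP, 73.2 kcal/mol, to B3LYP-D3(BJ)/def2-SVP, 67.9 kcal/mol. That move has a median of -5.7 kcal/mol in its class (86 steps computed alike) and runs from -7.4 kcal/mol to -4.2 kcal/mol in eight of ten: this step lies inside that span. What carries over to a next step computed alike is the barrier at B3LYP/def2-SVP plus the class's median, with an allowance of 1.7 kcal/mol, as an estimate of the barrier at B3LYP-D3(BJ)/def2-SVP: of the steps counted, eight of ten or more bear that out. Left as it stands, this step's 73.2 kcal/mol at B3LYP/def2-SVP lies 5.3 kcal/mol from its barrier at B3LYP-D3(BJ)/def2-SVP; once the median is added the distance is 0.4 kcal/mol (the sum: 67.5 kcal/mol): within the allowance. This step belongs to the 86 steps counted.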